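In `CC[n:4]1[n:8][c:7](-c2ccc([N+](=O)[O-])cc2)[o:9][c:1]1=O` an ethyl group sits on N4 through its methylene carbon, a para-nitrophenyl group sits on C7, and an exocyclic carbonyl oxygen sits on C1. The five-membered ring runs N4, N8, C7, O9, C1 and back to N4, and N8 and O9 carry no substituent. C1 is bonded to three heteroatoms, namely N4, O9 and the carbonyl oxygen, while C7 is bonded to N8, O9 and one carbon of the benzene ring, the carbon para to the nitro group. The reaction as drawn is `CC[n:4]1[n:8][c:7](-c2ccc([N+](=O)[O-])cc2)[o:9][c:1]1=O>>CC[N-:4][N+:8]#[C:7]c1ccc([N+](=O)[O-])cc1.O=[C:1]=[O:9]`. The step drawn here, read from left to right, is a loss of carbon dioxide from a 1,3,4-oxadiazol-2(3H)-one to a nitrile imine. Two ring bonds break, C7-O9 and N4-C1, and the ring atoms divide between them into two sets: C1 with O9, and N4 with N8 and C7. C1 and O9 depart with the carbonyl oxygen as carbon dioxide, `O=[C:1]=[O:9]`, where C1-O9 rises to a double bond and C1 now bears two double bonds to oxygen and nothing else. The other product, `CC[N-:4][N+:8]#[C:7]c1ccc([N+](=O)[O-])cc1`, is an open chain in which C7-N8 is drawn as a triple bond. C7 there bears the aryl group beside that triple bond, N8 bears a formal positive charge, and N4 bears a formal negative charge and the ethyl group. Counted from the reactant at its lowest located minimum: electronic energies, gas phase, geometries from B3LYP-D3(BJ)/def2-SVP throughout. Between B3LYP-D3(BJ)/def2-SVP and B3LYP-D3(BJ)/def2-TZVP this step's barrier moves by -2.8 kcal/mol: from 55.7 kcal/mol to 52.9 kcal/mol. The 92 steps of its class computed alike show -2.8 kcal/mol in the median for that change, eight of ten between -3.2 kcal/mol and -2.5 kcal/mol: this step lies inside that span. The barrier at B3LYP-D3(BJ)/def2-TZVP of a next step computed alike is estimated by its barrier at B3LYP-D3(BJ)/def2-SVP with the class's median added, give or take 0.4 kcal/mol: of the steps counted, eight of ten or more bear that out. Two distances for this step: 2.8 kcal/mol between its barriers at B3LYP-D3(BJ)/def2-SVP and at B3LYP-D3(BJ)/def2-TZVP as they stand, 0.0 kcal/mol once the median is added (52.9 kcal/mol): the latter is within the allowance. The 92 steps counted include this step. With the geometries unchanged, a better level, ωB97M-V/def2-TZVP, gives this step a barrier of 62.5 kcal/mol.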